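`O=[C:4]1[CH2:2][CH:6]=[CH:1][C@@H:7](c2cccc(F)c2)[O:8]1`

Take one ring and change one thing: the group on C7. In one member that group is 3-fluorophenyl, in the other it is cyclopentyl, and everything else stays as drawn. Here is the 3-fluorophenyl member as a reaction, with its reacting atoms labelled: `O=[C:4]1[CH2:2][CH:6]=[CH:1][C@@H:7](c2cccc(F)c2)[O:8]1>>O=[C:4]=[O:8].Fc1cccc(/[CH:7]=[CH:1]\[CH:6]=[CH2:2])c1`. The cyclopentyl member starts from `O=[C:4]1[CH2:2][CH:6]=[CH:1][C@H:7](C2CCCC2)[O:8]1` and breaks up in the same way.

What can you read off the drawing? O8 is joined to both C4 and C7, C4 carries the carbonyl oxygen, and C2 is the methylene between C4 and C6. Two bonds break, C2-C4 and C7-O8. Carbon dioxide leaves with C4 and O8, and C2, C6, C1 and C7 remain as a diene. In that chain C1-C7 rises to a double bond, C2-C6 rises to a double bond, and C6-C1 drops to a single bond; in the departing carbon dioxide, C4-O8 rises to a double bond.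

Where does the change sit? Directly on C7, an atom that loses a bond. Neither C2 nor C4 carries it. That leaves you with two open questions. What does swapping the group do to the barrier? And what does it do at the two breaking bonds?

Start with the barrier. Energies are given in electronic energy at ωB97M-V/def2-TZVP//B3LYP-D3(BJ)/def2-SVP in the gas phase and a barrier is counted from the reactant at its lowest located minimum, unless something else is named. In the calculation, going from the cyclopentyl member to the 3-fluorophenyl member lowers the barrier in electronic energy above the reactant at its lowest located minimum at ωB97M-V/def2-TZVP//B3LYP-D3(BJ)/def2-SVP in the gas phase by 4.1 kcal/mol, from 49.7 kcal/mol to 45.6 kcal/mol.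

Now look at each transition state. The change stands on C7. The bond to examine is therefore C7-O8, and then C2-C4. For talk of progress along a bond, note that bond orders are Wiberg bond orders in the IAO basis, at B3LYP-D3(BJ)/def2-SVP. Which of the two has come further in each member? C7-O8 is further along than C2-C4 at the transition state of the 3-fluorophenyl member, and at the transition state of the cyclopentyl member, C7-O8 is further along than C2-C4. Where on the path does the saddle point stand? The transition state is central in both members. And how do the distances and the progress of the two bonds compare between members? The two members are about the same in the C2-C4 distance, the C7-O8 distance, the mean share of their change in bond order that the two breaking bonds have made and the synchronicity, all at the transition state.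

Where does the step end, with carbon dioxide and the diene in hand? The reaction energy in electronic energy between the separate, relaxed molecules of the two sides at ωB97M-V/def2-TZVP//B3LYP-D3(BJ)/def2-SVP in the gas phase for the cyclopentyl member, 4.9 kcal/mol, is higher than that for the 3-fluorophenyl member, 0.7 kcal/mol.

Now set a second pair of barriers beside the first pair, and judge for yourself: the barrier in electronic energy above the reactant at its lowest located minimum at B3LYP-D3(BJ)/def2-SVP in the gas phase for the 3-fluorophenyl member, 37.7 kcal/mol, is lower than that for the cyclopentyl member, 43.4 kcal/mol.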